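`CCC(=O)[C:6](=[CH2:3])[CH2:7][N+:4](C)(C)[O-:8]>>CCC(=O)[C:6]([CH2:3][O:8][N:4](C)C)=[CH2:7]`

`CC[C:6](=[CH2:3])[CH2:7][N+:4](C)(C)[O-:8]>>CC[C:6]([CH2:3][O:8][N:4](C)C)=[CH2:7]`

Each of the two reactions drawn here, read from left to right, is a [2,3]-Meisenheimer rearrangement of an allylic amine oxide.

Both reactions start from the same working part, an amine oxide. N4 carries two methyl groups, the oxygen O8 and the methylene carbon C7; N4 bears the formal positive charge and O8 the formal negative one. C7 is bonded to C6, and C6 is double-bonded to the terminal methylene carbon C3, which makes an allyl unit on nitrogen. In both reactions C3-O8 forms and C7-N4 breaks. The nitrogen-oxygen bond stays in place. C3-C6 drops to a single bond, and C6-C7 rises to a double bond.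

The one group that is changed sits on C6, the middle carbon of the allyl unit. As drawn, C6 neither takes a new partner nor parts from an old one, and it stands next to both C3 and C7. In the propanoyl member the group is a ketone side chain, with its carbonyl carbon bonded straight to C6. In the ethyl member it is a saturated two-carbon chain, with its methylene carbon bonded to C6.

Both products are neutral as drawn. In each, C3 carries O8, O8 carries the dimethylamino nitrogen N4, and C7 is the terminal methylene of the new double bond. The product of the propanoyl member keeps its ketone carbonyl on C6.

Every barrier below is an electronic energy at B3LYP-D3(BJ)/def2-SVP; for either member a barrier is the height above the reactant at its lowest located minimum; a gap is called only where it is larger than 1.0 kcal/mol; both media use one set of geometries, optimised in the gas phase.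

In the gas phase, the propanoyl member has a barrier of 10.0 kcal/mol and the ethyl member one of 14.9 kcal/mol; between the two lies a gap of 4.9 kcal/mol, the propanoyl member being the lower.

For the propanoyl member the barrier in a conductor-like polarizable continuum model of acetonitrile is 14.2 kcal/mol, for the ethyl member it is 19.2 kcal/mol, a gap of 5.0 kcal/mol with the propanoyl member as the lower.

Between the gas phase and the conductor-like model of acetonitrile the two barriers move by +4.2 kcal/mol (the propanoyl member) and +4.3 kcal/mol (the ethyl member); with its sign, as the ethyl member's barrier less the propanoyl member's, the gap reads +4.9 kcal/mol and then +5.0 kcal/mol: a move of 0.1 kcal/mol.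

With 196 pairs of 103 reactions of this class counted, 4.2 kcal/mol is the median size of a barrier's move and 0.8 kcal/mol that of a gap's; eight of ten gaps move by 1.4 kcal/mol or less; of the 110 pairs whose gap is called in the gas phase, the order in the conductor-like model of acetonitrile is the same in 99, the reverse in none and too close to call in 11; the class's count takes in this pair too.

If a further pair of this class is in question, take the gap in the gas phase as the estimate of the gap in the conductor-like model of acetonitrile, usually to within 1.4 kcal/mol; a single barrier is another matter: its median move, 4.2 kcal/mol, is at least twice the gap's, 0.8 kcal/mol; the 1.4 kcal/mol comes from the spread of the gaps' moves and says nothing of the error of the continuum model.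

This pair's gap moves by 0.1 kcal/mol, within the allowance of 1.4 kcal/mol; the propanoyl member has the lower barrier in the gas phase and in the conductor-like model of acetonitrile alike: the order holds.

How often such an estimate holds was counted on some computed cases of the class; for further cases it may hold less often.

Outside that comparison, on the same geometries, the more reliable ωB97M-V/def2-TZVP gives gas-phase barriers of 17.3 kcal/mol for the propanoyl member and 25.3 kcal/mol for the ethyl member.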